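`CC(C)(C)[CH:3]=[C:9]=O.CC(C)[CH:5]=[O:2]`

C3-C5 forms and C9-O2 forms, while C3-C9 drops to a single bond and C5-O2 drops to a single bond. Written out with its labels, the reaction is `CC(C)(C)[CH:3]=[C:9]=O.CC(C)[CH:5]=[O:2]>>CC(C)[C@@H:5]1[C@H:3](C(C)(C)C)[C:9](=O)[O:2]1`.

The two starting molecules are a ketene and an aldehyde. The ketene is tert-butylketene, `CC(C)(C)[CH:3]=[C:9]=O`. Its C3 is the end carbon of the ketene unit and carries one hydrogen and a tert-butyl group. Its C9 is the middle carbon, double-bonded to C3 on one side and to an unlabelled oxygen on the other. The aldehyde is isobutyraldehyde, `CC(C)[CH:5]=[O:2]`. Its C5 is the carbonyl carbon, carrying one hydrogen and an isopropyl group, and O2 is the carbonyl oxygen.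

Each molecule brings two neighbouring reacting atoms: C3 and C9 from the ketene, C5 and O2 from the aldehyde. The tert-butyl group stands directly on C3, and the isopropyl group stands directly on C5, so both of the carbons that become joined carry a branched alkyl group. Neither C9 nor O2 carries an alkyl group.

The product is `CC(C)[C@H:5]1[O:2][C:9](=O)[C@H:3]1C(C)(C)C`, a cyclic ester with a four-membered ring. Going round that ring from O2, one meets C9, C3 and C5, and then O2 again. C9 is now the ester carbonyl carbon, still double-bonded to its unlabelled oxygen, and O2 is the ring oxygen, bonded to both C9 and C5. The tert-butyl group ends up on C3, next to the carbonyl carbon. The isopropyl group ends up on C5, next to the ring oxygen. C3 and C5 each keep their one hydrogen, and both are stereocentres with a defined configuration as drawn.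

A card of this reaction's class is counted over 31 reactions that we have computed ourselves, each with a path that joins its two ends; each is, as drawn, a [2+2] cycloaddition of a ketene with a carbonyl compound to a beta-lactone; all of them pair a monosubstituted ketene with an aliphatic aldehyde, and have 9 to 12 non-hydrogen atoms in all. A barrier counts from the separated molecules; all energies are electronic, at ωB97M-V/def2-TZVP//B3LYP-D3(BJ)/def2-SVP in the gas phase. On the card the middle eight tenths of the barriers run from 11.7 kcal/mol to 23.1 kcal/mol, around a median of 17.9 kcal/mol. With each member left out in turn, the median of the others misses its barrier by 3.3 kcal/mol on the mean and comes within two kcal/mol for 48% of them. For this reaction the estimate, the median of the other members, is 17.8 kcal/mol. The calculation gives a barrier of 23.1 kcal/mol. This barrier lies at the upper edge of the span in which eight of ten of the card's barriers lie. The estimate came out 5.3 kcal/mol too low, a miss larger than the card's mean error of 3.3 kcal/mol. At the saddle point, for C3-C5 eight of ten of the card's reactions have 2.10 Å to 2.45 Å, the card estimates 2.33 Å, and the calculation gives 2.31 Å; for C9-O2 eight of ten of the card's reactions have 1.68 Å to 2.10 Å, the card estimates 1.83 Å, and the calculation gives 1.79 Å. By how far its bonds have changed, this is an early transition state.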